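The forecaster could see the structures, the bonds that change, the level and the medium. It could see no number of the calculation: no energy, no length, no bond order.

The reaction as drawn is `O=C(Oc1ccccc1)[CH:10]=[CH2:4].C[C:5](=[O:6])[O:9][OH:7]>>O=C(Oc1ccccc1)[C@@H:10]1[CH2:4][O:7]1.C[C:5]([OH:6])=[O:9]`. The step drawn here, read from left to right, is an epoxidation of an alkene by a peracid (the Prilezhaev reaction). Partner A is `[CH2:4]=[CH:10]C(=O)Oc1ccccc1`, which bears C4 and C10, and partner B is `C[C:5](=[O:6])[O:9][OH:7]`, which bears C5, O6, O7, H7 and O9.

What can be read from the drawing? In partner A, C10 bears the ester group and C4 is the methylene end of the double bond. In partner B, O7 carries H7 and is joined to O9, and O9 is joined to C5, which also bears O6 and a methyl group. The first product carries a three-membered ring of two carbons and one oxygen. C4-O7 and C10-O7 form, O7-O9 breaks, O7-H7 breaks and H7-O6 forms. C4-C10 drops to a single bond, C5-O6 drops to a single bond, and O9-C5 rises to a double bond.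

Where would O7 stand at the saddle point? The forecaster mistakenly thought the ester group would deactivate C10 and leave C4 less deactivated, whereas a conjugated ester withdraws π electron density mainly from the far carbon, here C4. It expected O7 to lean toward C4, and it expected C10-O7 to stay the longer of the two contacts.

What would the hydrogen do? The forecaster reasoned that the proton transfer would lag behind the oxygen transfer. H7 should stay mostly bound to O7, and H7-O6 should stay long.

What sort of transition state would this be? The forecaster reasoned that the oxygen-oxygen bond would be only partly stretched and that the new carbon-oxygen bonds would be partly formed. It concluded that the transition state would be central.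

How high would the step be? The forecaster argued that the peracid oxygen would act as an electrophile. It expected the ester group to withdraw electron density from the double bond and to raise the barrier. It guessed one figure for that barrier above the complex of the two partners.

Now the calculation, and the height of the path comes first. Here the level is ωB97M-V/def2-TZVP//B3LYP-D3(BJ)/def2-SVP in the gas phase, energies are told in electronic energy and a barrier is measured from the complex of the two partners, save where something else is named. The path runs in one stage, through a saddle point with a single imaginary frequency of 507i cm-1. The step as a whole comes to a -49.9 kcal/mol reaction energy between the minima at the two ends of the path, in electronic energy at ωB97M-V/def2-TZVP//B3LYP-D3(BJ)/def2-SVP in the gas phase. One set of structures, the saddle point and the minima on both sides as optimised at B3LYP-D3(BJ)/def2-SVP, gives a barrier in electronic energy above the complex of the two partners in the gas phase of 23.5 kcal/mol at B3LYP-D3(BJ)/def2-SVP, 21.6 kcal/mol at B3LYP-D3(BJ)/6-31G(d), 25.1 kcal/mol at PBE0-D3(BJ)/def2-TZVP, 32.7 kcal/mol at ωB97X-D/def2-TZVP and 34.1 kcal/mol at ωB97M-V/def2-TZVP. The blind forecast of 18.5 kcal/mol for the barrier in electronic energy above the complex of the two partners at ωB97M-V/def2-TZVP//B3LYP-D3(BJ)/def2-SVP in the gas phase proved 15.6 kcal/mol too low.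

What does each partner pay in distortion on the way to the saddle point? The electronic distortion energy of partner B at B3LYP-D3(BJ)/def2-SVP in the gas phase, 25.5 kcal/mol, is larger than that of partner A, 3.6 kcal/mol. Set against that stands an electronic interaction energy of -15.3 kcal/mol between the two distorted partners at the transition state at B3LYP-D3(BJ)/def2-SVP in the gas phase.

How close has O7 come to the two carbons? The optimised structure has C4-O7 measuring 1.85 Å at the transition state and C10-O7 measuring 2.21 Å. The forecast of 2.25 Å for C10-O7 proved 0.04 Å too long, which counts as a hit.

The oxygen-oxygen bond is the next thing to look at. It appears as O7-O9 measuring 1.43 Å at the reactant end of the path and then as O7-O9 measuring 1.83 Å at the transition state.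

The hydrogen comes next. The saddle point shows O7-H7 measuring 1.02 Å and H7-O6 measuring 1.63 Å. The forecast of 1.52 Å for H7-O6 proved 0.11 Å too short.

What has happened to the electrons on the oxygens? Charges are IAO charges and bond orders are Wiberg bond orders in the IAO basis, at B3LYP-D3(BJ)/def2-SVP. O9 starts with a charge of -0.16 e on O9 at the reactant end of the path and stands at a charge of -0.32 e on O9 at the transition state. O6 starts with a charge of -0.45 e on O6 at the reactant end of the path and stands at a charge of -0.51 e on O6 at the transition state. O7 shows a charge of -0.33 e on O7 at the reactant end of the path and a charge of -0.33 e on O7 at the transition state.

Which bonds carry the motion across the saddle point? In the imaginary mode, C4-O7 makes up 45% of the stretching of the several forming and breaking bonds in the imaginary mode. Beside it, O7-O9 makes up 30% of the stretching of the several forming and breaking bonds in the imaginary mode, and C10-O7 makes up 22% of the stretching of the several forming and breaking bonds in the imaginary mode.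

How far has each bond come by the saddle point? The bond order of C4-O7 at the transition state, 0.45, is larger than that of C10-O7, 0.27. The bond order of O7-O9 at the transition state, 0.52, is smaller than that of O7-H7, 0.70. In the old double bond the calculation has a bond order of 1.43 for C4-C10 at the transition state. C4-O7 has covered 48% of the way to its product bond order, and O7-O9 has covered 47% of the way to its product bond order. C10-O7 has covered 28% of the way to its product bond order. H7-O6 has covered 12% of the way to its product bond order, and O7-H7 has covered 11% of the way to its product bond order. On average the several forming and breaking bonds stand at 29% of their change in bond order. The blind forecast that the transition state would be central does not hold: this is an early transition state.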